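The forecaster could see the structures, the bonds that change, the level and the medium. It could see no number from the calculation. I begin with the same drawing: `C[Si](C)(C)O[C:3]([CH:7]=[CH2:8])=[CH2:6].FC(F)[CH:5]=[O:1]>>C[Si](C)(C)O[C:3]1=[CH:7][CH2:8][C@H:5](C(F)F)[O:1][CH2:6]1`.

The step drawn here, read from left to right, is a hetero-Diels-Alder reaction of a diene with a heterodienophile.

Partner A is `[CH2:8]=[CH:7][C:3](=[CH2:6])O[Si](C)(C)C`, which bears C3, C6, C7 and C8, and partner B is `[O:1]=[CH:5]C(F)F`, which bears O1 and C5.

I read off the atoms. C3 carries the trimethylsiloxy group and is joined to C6 and C7. C6 is a methylene end, double-bonded to C3. C7 is double-bonded to C8, the other methylene end. C5 is the aldehyde carbon, double-bonded to O1, and it carries the difluoromethyl group. Two bonds form: C8-C5 and C6-O1. C7-C3 rises to a double bond. C8-C7 and C3-C6 drop to single bonds. C5-O1 drops to a single bond. The product ring has six atoms: C3, C7, C8, C5, O1 and C6.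

Now the forecaster's reasoning. The forecaster reasoned that the siloxy group would make partner A electron rich. It expected that donor effect to be felt most strongly at C6. It thought the difluoromethyl group would make C5 a strong electrophile. The forecaster argued that the natural polarity would pair C6 with C5. It reasoned that joining C6 to O1 and C8 to C5 would leave the stabilisation from charge transfer only partly available. The forecaster expected the barrier to sit above that of the matched pairing. It expected the barrier to stay in a normal range for a strongly activated partner B. The forecaster expected C8-C5 to be the more advanced bond, since C8 would still carry nucleophilic character. It expected C6-O1 to lag, because bonds from a carbonyl oxygen to a carbon should form late. The forecaster guessed a figure for the barrier and a length for each forming bond. The forecaster concluded that the transition state would be central between reactants and product.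

I turn to the calculation, and I fix the terms for the energies. The setting, unless another is named: electronic energy, ωB97M-V/def2-TZVP//B3LYP-D3(BJ)/def2-SVP, the gas phase, with a barrier measured from the separated molecules. The path computed for this step runs through the endo saddle point, though the exo one is lower in energy. I start with the shape of the path. The path runs in one stage. How high is the climb? The calculation gives a 22.0 kcal/mol barrier at ωB97M-V/def2-TZVP//B3LYP-D3(BJ)/def2-SVP in the gas phase, in electronic energy, above the separated molecules. The blind forecast of 17.0 kcal/mol for the barrier in electronic energy above the separated molecules at ωB97M-V/def2-TZVP//B3LYP-D3(BJ)/def2-SVP in the gas phase came out 5.0 kcal/mol too low. The whole step comes to a -32.2 kcal/mol reaction energy at ωB97M-V/def2-TZVP//B3LYP-D3(BJ)/def2-SVP in the gas phase, in electronic energy, between the separate, relaxed molecules of the two sides.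

Next I look at the frontier orbitals. Partner A has the HOMO of partner A at -6.0 eV at B3LYP-D3(BJ)/def2-SVP and the LUMO of partner A at -0.7 eV at B3LYP-D3(BJ)/def2-SVP. Partner B has the HOMO of partner B at -7.8 eV at B3LYP-D3(BJ)/def2-SVP and the LUMO of partner B at -1.9 eV at B3LYP-D3(BJ)/def2-SVP. The gap from the HOMO of partner A to the LUMO of partner B at B3LYP-D3(BJ)/def2-SVP, 4.1 eV, is smaller than the gap from the HOMO of partner B to the LUMO of partner A at B3LYP-D3(BJ)/def2-SVP, 7.1 eV.

I need one more convention before I go on. The charges are IAO charges and the bond orders are of Wiberg's kind, in the IAO basis, at B3LYP-D3(BJ)/def2-SVP. I count the electrons between the partners. Partner A has given up 0.27 e of charge at the transition state, and partner B has taken up 0.27 e of charge at the transition state. I check two atoms along the way. The path opens with C6 with a charge of -0.37 e at the reactant end of the path and comes to C6 with a charge of -0.19 e at the transition state. On the other partner it opens with O1 with a charge of -0.33 e at the reactant end of the path and comes to O1 with a charge of -0.45 e at the transition state.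

Now the lengths, one bond at a time. The optimised transition state shows a C8-C5 distance of 1.99 Å. The forecast of 2.15 Å for C8-C5 came out 0.16 Å too long. The path ends with a C8-C5 distance of 1.54 Å at the product end of the path. The carbon-oxygen bond is next. The transition state has a C6-O1 distance of 2.13 Å at the transition state. The forecast of 2.30 Å for C6-O1 came out 0.17 Å too long. The closed ring has a C6-O1 distance of 1.42 Å at the product end of the path.

Last comes the look of the transition state, and for that I want bond orders. The structure has C8-C5 with a bond order of 0.49 at the transition state and C6-O1 with a bond order of 0.31. In the old framework I find C7-C3 with a bond order of 1.34, C8-C7 with a bond order of 1.40 and C3-C6 with a bond order of 1.44. On partner B I find C5-O1 with a bond order of 1.44. C8-C5 stands at 49% of its change in bond order, and C6-O1 stands at 33% of its change in bond order. At the transition state, C8-C5 is further along than C6-O1. On average the two forming bonds stand at 41% of their change in bond order at the transition state. The blind forecast that the transition state would be central holds: the transition state is central.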